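How high is the barrier of this step, and how much does the number depend on the level of theory?

Start with the ring of atoms in which the bonds change, and read it off the reaction as drawn: `CC(C)(C)/[CH:8]=[N+:9](/C)[O-:3].FC(F)(F)[CH:6]=[CH2:4]>>CC(C)(C)[C@@H:8]1[N:9](C)[O:3][CH2:4][C@H:6]1C(F)(F)F`. At the saddle point the reacting atoms C8, N9, O3, C4 and C6 form a ring of five atoms, and this transition state is the endo one, with the trifluoromethyl group as the reference group.

As drawn, from left to right, this step is a 1,3-dipolar cycloaddition of a nitrone to an alkene.

Look at the two partners. C8 carries the tert-butyl group and a hydrogen, and it is double-bonded to N9. N9 carries a methyl group and O3, with a formal positive charge on N9 and a formal negative charge on O3. In the alkene, C6 bears the trifluoromethyl group and C4 is the methylene end. Two bonds form: C8-C6 and O3-C4. C8-N9 drops to a single bond, and C6-C4 drops to a single bond. In the product both formal charges are gone.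

The saddle point and the minima on both sides were optimised at B3LYP-D3(BJ)/def2-SVP, and every other level here is a single point on those geometries. Two questions are open. How high does the barrier stand at each level? And how far apart do the levels put it for this one saddle point?

Unless something else is named, barriers are counted from the separated molecules and given in electronic energy, in the gas phase, at B3LYP-D3(BJ)/def2-SVP. The calculation gives a 5.9 kcal/mol barrier above the separated molecules, in electronic energy at B3LYP-D3(BJ)/def2-SVP in the gas phase. On the same structures, one single point comes to a 7.2 kcal/mol barrier above the separated molecules, in electronic energy at M06-2X/6-31G(d)//B3LYP-D3(BJ)/def2-SVP in the gas phase. A second single point comes to a 5.3 kcal/mol barrier above the separated molecules, in electronic energy at PBE0-D3(BJ)/def2-SVP//B3LYP-D3(BJ)/def2-SVP in the gas phase. The third comes to an 8.1 kcal/mol barrier above the separated molecules, in electronic energy at ωB97X-D/def2-SVP//B3LYP-D3(BJ)/def2-SVP in the gas phase.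

Now the reaction energies. The step as drawn carries a reaction energy that comes to -33.6 kcal/mol between the separate, relaxed molecules of the two sides, in electronic energy at B3LYP-D3(BJ)/def2-SVP in the gas phase. The first single point gives a reaction energy that comes to -43.9 kcal/mol between the separate, relaxed molecules of the two sides, in electronic energy at M06-2X/6-31G(d)//B3LYP-D3(BJ)/def2-SVP in the gas phase. The second gives a reaction energy that comes to -40.8 kcal/mol between the separate, relaxed molecules of the two sides, in electronic energy at PBE0-D3(BJ)/def2-SVP//B3LYP-D3(BJ)/def2-SVP in the gas phase. The third gives a reaction energy that comes to -41.1 kcal/mol between the separate, relaxed molecules of the two sides, in electronic energy at ωB97X-D/def2-SVP//B3LYP-D3(BJ)/def2-SVP in the gas phase.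

How large is each shift in the barrier, taken in the same order of levels? With B3LYP-D3(BJ)/def2-SVP as the reference, M06-2X/6-31G(d)//B3LYP-D3(BJ)/def2-SVP gives a barrier, counted from the separated molecules, that is 1.3 kcal/mol higher, in electronic energy in the gas phase. For the second single point, with B3LYP-D3(BJ)/def2-SVP as the reference, PBE0-D3(BJ)/def2-SVP//B3LYP-D3(BJ)/def2-SVP moves the barrier, counted from the separated molecules, by no more than 0.6 kcal/mol, in electronic energy in the gas phase: the two values count as about the same. For the third, with B3LYP-D3(BJ)/def2-SVP as the reference, ωB97X-D/def2-SVP//B3LYP-D3(BJ)/def2-SVP gives a barrier, counted from the separated molecules, that is 2.2 kcal/mol higher, in electronic energy in the gas phase. Outside that comparison, ωB97M-V/def2-TZVP, which benchmarks usually find more accurate, gives this step a barrier of 11.9 kcal/mol and a reaction energy of -36.3 kcal/mol on the same geometries.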